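Two molecules meet here: `COC(=O)[N:7]=[N+:9]=[N-:1]` and `Fc1ccc([C:5]#[CH:8])cc1`. The chain of three nitrogens has two unlike ends. N7 carries the ester group through its carbonyl carbon, N1 at the far end carries no group at all, and N9 stands between them. The triple bond has two unlike ends as well. C5 carries the benzene ring with its fluorine, and C8 carries only a hydrogen.

Which bonds must form? Each end of the chain has to find one end of the triple bond, and the product in either case holds a ring of five atoms. That leaves two pairings. On the substituted carbon at substituted nitrogen path, N7-C5 and N1-C8 form: `COC(=O)[N:7]=[N+:9]=[N-:1].Fc1ccc([C:5]#[CH:8])cc1>>COC(=O)[n:7]1[n:9][n:1][cH:8][c:5]1-c1ccc(F)cc1`. The benzene ring then stands beside the ester-bearing nitrogen in `COC(=O)[n:7]1[n:9][n:1][cH:8][c:5]1-c1ccc(F)cc1`. On the substituted carbon at terminal nitrogen path, N7-C8 and N1-C5 form: `COC(=O)[N:7]=[N+:9]=[N-:1].Fc1ccc([C:5]#[CH:8])cc1>>COC(=O)[n:7]1[n:9][n:1][c:5](-c2ccc(F)cc2)[cH:8]1`. In `COC(=O)n1cc(-c2ccc(F)cc2)nn1` the hydrogen-bearing carbon stands beside the ester-bearing nitrogen.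

The two paths start from the same pair of molecules, and three things stay open. What do the two transition states look like? How high is each barrier? And does the gap between the barriers single out a path?

Begin with the pairing that joins the ester-bearing nitrogen to the substituted carbon. The optimised structure shows 2.31 Å for N7-C5 and 2.06 Å for N1-C8 at the transition state of the substituted carbon at substituted nitrogen path. How far have the two forming bonds come at this point? Bond orders are Wiberg bond orders in the IAO basis, at B3LYP-D3(BJ)/def2-SVP, and on average the two forming bonds stand at 22% of their change in bond order at the transition state of the substituted carbon at substituted nitrogen path.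

Now the other pairing, with N7 on C8 and N1 on C5. Its optimised structure has 2.17 Å for N7-C8 and 2.23 Å for N1-C5 at the transition state of the substituted carbon at terminal nitrogen path. On average the two forming bonds stand at 22% of their change in bond order.

Next come the heights of these two saddle points. Here the level is ωB97M-V/def2-TZVP//B3LYP-D3(BJ)/def2-SVP in the gas phase, energies are told in electronic energy and a barrier is measured from the separated molecules, save where something else is named. The barrier in electronic energy above the separated molecules at ωB97M-V/def2-TZVP//B3LYP-D3(BJ)/def2-SVP in the gas phase on the substituted carbon at substituted nitrogen path, 20.9 kcal/mol, and that on the substituted carbon at terminal nitrogen path, 21.8 kcal/mol, are about the same.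

Does that gap single out a path? The barrier in electronic energy above the separated molecules at ωB97M-V/def2-TZVP//B3LYP-D3(BJ)/def2-SVP in the gas phase of the substituted carbon at terminal nitrogen path and that of the substituted carbon at substituted nitrogen path lie 0.9 kcal/mol apart, which counts as about the same. The substituted carbon at substituted nitrogen path and the substituted carbon at terminal nitrogen path lie too close to name a winner.

What sets the two transition states apart? Take their place on the path to begin with: the transition state is early in both paths. The mean share of their change in bond order that the two forming bonds have made at the transition state of the substituted carbon at substituted nitrogen path, 22%, and that at the transition state of the substituted carbon at terminal nitrogen path, 22%, are about the same.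

How evenly do the two new bonds grow in each case? The synchronicity at the transition state of the substituted carbon at terminal nitrogen path, 1.00, is larger than that at the transition state of the substituted carbon at substituted nitrogen path, 0.77. Taken bond by bond, at the transition state of the substituted carbon at terminal nitrogen path, N7-C8 and N1-C5 are about equally far along.

And the two products, with their rings of five atoms? The reaction energy in electronic energy between the separate, relaxed molecules of the two sides at ωB97M-V/def2-TZVP//B3LYP-D3(BJ)/def2-SVP in the gas phase on the substituted carbon at terminal nitrogen path, -67.6 kcal/mol, is lower than that on the substituted carbon at substituted nitrogen path, -63.1 kcal/mol.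

How do the two barriers stand at the level used for the geometries? The barrier in electronic energy above the separated molecules at B3LYP-D3(BJ)/def2-SVP in the gas phase on the substituted carbon at terminal nitrogen path, 15.0 kcal/mol, is higher than that on the substituted carbon at substituted nitrogen path, 13.7 kcal/mol.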